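Nothing in `c1ccc([C:6]#[N+:3][S-:8])cc1.C/[CH:2]=[CH:4]\c1ccco1>>C[C@@H:2]1[C:6](c2ccccc2)=[N:3][S:8][C@@H:4]1c1ccco1` has to be broken outright, and two new bonds have to be made: C6-C2 closes one side of the ring, and S8-C4 closes the other. C2-C4 drops to a single bond. C6-N3 is drawn triple on the left and double on the right. In the reagent, C6 carries the phenyl ring, N3 bears the formal positive charge and S8 the formal negative one. The alkene carries a methyl group on C2 and the furan ring on C4. The product ring holds five atoms: C2, C6, N3, S8 and C4. The step drawn here, read from left to right, is a 1,3-dipolar cycloaddition of a nitrile sulfide to an alkene.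

The saddle point and the minima on both sides were optimised at B3LYP-D3(BJ)/def2-SVP, and every other level in this discussion is a single point on those structures. Three questions are open. How high is the barrier at each level? What reaction energy does each level assign to the same two ends of the path? And how far does each single point stand from the geometry's own level?

For all that comes, unless the sentence names something else, read every energy as electronic energy at B3LYP-D3(BJ)/def2-SVP in the gas phase and every barrier as measured from the separated molecules. The optimised saddle point itself carries a barrier that comes to 6.8 kcal/mol above the separated molecules, in electronic energy at B3LYP-D3(BJ)/def2-SVP in the gas phase. One single point on it yields a barrier that comes to 8.6 kcal/mol above the separated molecules, in electronic energy at PBE0-D3(BJ)/def2-TZVP//B3LYP-D3(BJ)/def2-SVP in the gas phase. A second single point gives a barrier that comes to 12.0 kcal/mol above the separated molecules, in electronic energy at ωB97M-V/def2-TZVP//B3LYP-D3(BJ)/def2-SVP in the gas phase. The calculation also returns a barrier that comes to 11.0 kcal/mol above the separated molecules, in electronic energy at ωB97X-D/def2-SVP//B3LYP-D3(BJ)/def2-SVP in the gas phase. The last of the series comes out as a barrier that comes to 12.5 kcal/mol above the separated molecules, in electronic energy at ωB97X-D/6-311+G(d,p)//B3LYP-D3(BJ)/def2-SVP in the gas phase.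

Now the two ends of the path, the reactants and the ring. The optimised minima carry a reaction energy of -38.3 kcal/mol between the separate, relaxed molecules of the two sides, in electronic energy at B3LYP-D3(BJ)/def2-SVP in the gas phase. Single points on them yield a reaction energy of -46.2 kcal/mol between the separate, relaxed molecules of the two sides, in electronic energy at PBE0-D3(BJ)/def2-TZVP//B3LYP-D3(BJ)/def2-SVP in the gas phase. Next comes a reaction energy of -48.9 kcal/mol between the separate, relaxed molecules of the two sides, in electronic energy at ωB97M-V/def2-TZVP//B3LYP-D3(BJ)/def2-SVP in the gas phase. The calculation then returns a reaction energy of -46.9 kcal/mol between the separate, relaxed molecules of the two sides, in electronic energy at ωB97X-D/def2-SVP//B3LYP-D3(BJ)/def2-SVP in the gas phase. The series closes with a reaction energy of -45.3 kcal/mol between the separate, relaxed molecules of the two sides, in electronic energy at ωB97X-D/6-311+G(d,p)//B3LYP-D3(BJ)/def2-SVP in the gas phase.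

That leaves the third question, taken for the barrier and in the same order of levels. In electronic energy in the gas phase, the change from B3LYP-D3(BJ)/def2-SVP to PBE0-D3(BJ)/def2-TZVP//B3LYP-D3(BJ)/def2-SVP raises the barrier, counted from the separated molecules, by 1.8 kcal/mol. Next, in electronic energy in the gas phase, the change from B3LYP-D3(BJ)/def2-SVP to ωB97M-V/def2-TZVP//B3LYP-D3(BJ)/def2-SVP raises the barrier, counted from the separated molecules, by 5.2 kcal/mol. Then, in electronic energy in the gas phase, the change from B3LYP-D3(BJ)/def2-SVP to ωB97X-D/def2-SVP//B3LYP-D3(BJ)/def2-SVP raises the barrier, counted from the separated molecules, by 4.2 kcal/mol. Finally, in electronic energy in the gas phase, the change from B3LYP-D3(BJ)/def2-SVP to ωB97X-D/6-311+G(d,p)//B3LYP-D3(BJ)/def2-SVP raises the barrier, counted from the separated molecules, by 5.7 kcal/mol.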